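Which bonds have to be made and broken here? Read them off the drawing: `FC(F)(F)c1ccc([C@H:7]([CH:9]=[CH2:3])[O:8][C:1]#[N:4])cc1>>FC(F)(F)c1ccc(/[CH:7]=[CH:9]\[CH2:3][N:4]=[C:1]=[O:8])cc1`. N4-C3 forms and O8-C7 breaks. Now walk along the other atoms of the chain. C1-O8 rises to a double bond, C7-C9 rises to a double bond, and C9-C3 drops to a single bond. N4-C1 is drawn triple on the left and double on the right. The benzene ring with its trifluoromethyl group stays on C7 at both ends. The step drawn here, read from left to right, is a [3,3]-sigmatropic rearrangement of an allylic cyanate or thiocyanate to an isocyanate or isothiocyanate. And the shape at the top of the path? At the saddle point the reacting atoms form a ring of six atoms: O8, C1, N4, C3, C9 and C7.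

The saddle point and the minima on both sides were optimised at B3LYP-D3(BJ)/def2-SVP, in the gas phase. Every other level you meet today is a single point on those geometries. Two questions stay open. How high is the barrier at the level of the optimisation? And how far does the number differ from level to level?

Unless something else is named, an energy here is an electronic energy at B3LYP-D3(BJ)/def2-SVP in the gas phase and a barrier is counted from the minimum at the reactant end of the path. Take the first question now. The calculation gives a 12.4 kcal/mol barrier at B3LYP-D3(BJ)/def2-SVP in the gas phase, in electronic energy, above the minimum at the reactant end of the path. What do the single points say? The opening one yields a 12.3 kcal/mol barrier at B3LYP/6-31G(d)//B3LYP-D3(BJ)/def2-SVP in the gas phase, in electronic energy, above the minimum at the reactant end of the path. Its partner in the series yields an 11.1 kcal/mol barrier at B3LYP-D3(BJ)/6-31G(d)//B3LYP-D3(BJ)/def2-SVP in the gas phase, in electronic energy, above the minimum at the reactant end of the path. Next you read a 15.8 kcal/mol barrier at PBE0-D3(BJ)/def2-SVP//B3LYP-D3(BJ)/def2-SVP in the gas phase, in electronic energy, above the minimum at the reactant end of the path. The series continues with a 20.8 kcal/mol barrier at M06-2X/6-31G(d)//B3LYP-D3(BJ)/def2-SVP in the gas phase, in electronic energy, above the minimum at the reactant end of the path. It closes with a 19.8 kcal/mol barrier at M06-2X/6-311+G(d,p)//B3LYP-D3(BJ)/def2-SVP in the gas phase, in electronic energy, above the minimum at the reactant end of the path.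

Now turn to the far end of the path. What does the whole step come to, from `C=C[C@H](OC#N)c1ccc(C(F)(F)F)cc1` to `O=C=NC/C=C\c1ccc(C(F)(F)F)cc1`? Your reference is a reaction energy of -32.9 kcal/mol at B3LYP-D3(BJ)/def2-SVP in the gas phase, in electronic energy, between the minima at the two ends of the path. Beside it stands a reaction energy of -31.9 kcal/mol at B3LYP/6-31G(d)//B3LYP-D3(BJ)/def2-SVP in the gas phase, in electronic energy, between the minima at the two ends of the path. Next you read a reaction energy of -30.0 kcal/mol at B3LYP-D3(BJ)/6-31G(d)//B3LYP-D3(BJ)/def2-SVP in the gas phase, in electronic energy, between the minima at the two ends of the path. Then comes a reaction energy of -35.3 kcal/mol at PBE0-D3(BJ)/def2-SVP//B3LYP-D3(BJ)/def2-SVP in the gas phase, in electronic energy, between the minima at the two ends of the path. The series continues with a reaction energy of -26.5 kcal/mol at M06-2X/6-31G(d)//B3LYP-D3(BJ)/def2-SVP in the gas phase, in electronic energy, between the minima at the two ends of the path. It closes with a reaction energy of -26.9 kcal/mol at M06-2X/6-311+G(d,p)//B3LYP-D3(BJ)/def2-SVP in the gas phase, in electronic energy, between the minima at the two ends of the path.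

That leaves the second question, for the barrier alone. Go through the levels in the same order, one at a time, and keep the level of the optimisation as your fixed point. Here is the opening pair: with B3LYP-D3(BJ)/def2-SVP as the reference, B3LYP/6-31G(d)//B3LYP-D3(BJ)/def2-SVP moves the barrier, counted from the minimum at the reactant end of the path, by no more than 0.1 kcal/mol, in electronic energy in the gas phase: the two values count as about the same. What about the next one? Here, with B3LYP-D3(BJ)/def2-SVP as the reference, B3LYP-D3(BJ)/6-31G(d)//B3LYP-D3(BJ)/def2-SVP gives a barrier, counted from the minimum at the reactant end of the path, that is 1.3 kcal/mol lower, in electronic energy in the gas phase. Take the next level in the series. Here, with B3LYP-D3(BJ)/def2-SVP as the reference, PBE0-D3(BJ)/def2-SVP//B3LYP-D3(BJ)/def2-SVP gives a barrier, counted from the minimum at the reactant end of the path, that is 3.4 kcal/mol higher, in electronic energy in the gas phase. Two levels remain. For the opening one of these, with B3LYP-D3(BJ)/def2-SVP as the reference, M06-2X/6-31G(d)//B3LYP-D3(BJ)/def2-SVP gives a barrier, counted from the minimum at the reactant end of the path, that is 8.4 kcal/mol higher, in electronic energy in the gas phase. And for the closing one, with B3LYP-D3(BJ)/def2-SVP as the reference, M06-2X/6-311+G(d,p)//B3LYP-D3(BJ)/def2-SVP gives a barrier, counted from the minimum at the reactant end of the path, that is 7.4 kcal/mol higher, in electronic energy in the gas phase.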